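At the reactant end of the path, with every bond as drawn, lies `N#CC[C@H:7]1[CH2:2][CH:3]=[N:8]1`; the step ends at `N#CC/[CH:7]=[N:8]\[CH:3]=[CH2:2]`. The step drawn here, read from left to right, is a four-electron ring opening of a 1-azetine.

The reactant is a four-membered ring of three carbons and one nitrogen. Going round it from C7, the ring atoms are C2, C3 and N8, and N8 closes the ring back to C7. C2 is a methylene carbon between C7 and C3. C3 carries one hydrogen and shares the ring's double bond with N8. N8 carries no hydrogen and is joined to C7 by a single bond. C7 is the saturated ring carbon that bears the substituent: besides its two ring neighbours it carries one hydrogen and a cyanomethyl group, and it is the stereocentre of the molecule as drawn. The cyano group thus stands one methylene away from C7. Neither that methylene nor the cyano group takes part in the bond changes. C2, C3 and N8 bear no substituent.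

Across the step, C2-C7 breaks. It is the one bond that is lost, and no new bond forms between atoms that were unconnected. The ring opens, so the four reacting atoms end as an open chain in the order C2, C3, N8, C7. C2-C3 rises to a double bond. N8-C7 rises to a double bond. C3-N8 drops to a single bond. In the product, C2 is a terminal methylene carbon, double-bonded to C3. C3 is joined to N8 by a single bond, and N8 is double-bonded to C7. The chain therefore holds two double bonds with a single bond between them. C7 carries its hydrogen and the cyanomethyl group as in the reactant, and as a double-bonded carbon it is a stereocentre in neither sense of the drawing's ring. No hydrogen changes place: C2 has two, and C3 and C7 have one each, at both ends of the path.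

At B3LYP-D3(BJ)/def2-SVP in the gas phase: electronic energies, counted from the minimum at the reactant end of the path; a bond's progress is the share made of its change in Wiberg bond order between the path's two ends. The step has a barrier of 38.7 kcal/mol and a reaction energy of -4.7 kcal/mol. At the saddle point C2-C7 measures 2.15 Å (bond order 0.56). The breaking bond has come 46% of its way at the saddle point; the 284 steps of its class computed alike show a median of 46%, eight of ten between 44% and 50%: this step lies inside that span. Cut in two at their median reaction energy, -6.2 kcal/mol, these steps part so: the more downhill half has its saddle points at a median of 45%, the other half at 47%: in this class the bonds have come less far at the saddle points of the more downhill steps; this step is of the less downhill half. Three classes, computed alike and ordered by their median reaction energies, each with that median and, behind it, the median of how far the bonds have come at its saddle points: a 1,3-dipolar cycloaddition of a nitrone to an alkyne, 223 steps: -43.3 kcal/mol, 31%; a 1,3-dipolar cycloaddition of an azimine to an alkene, 45 steps: -26.9 kcal/mol, 39%; this step's class, 284 steps: -6.2 kcal/mol, 46%. On a next step of this step's class allow for 4 points to either side of the class's median: eight of ten or more of its steps lie within that; less far the more downhill that next step is.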